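Start with the drawing, `C[C:6](=O)[CH2:3][CH2:9][C:1](N)=O>>[CH2:9]=[CH2:3].C[C:6](=O)[C:1](N)=O`. C6 is a ketone carbon: it carries a methyl group and its oxygen. C1 is the carbon of an amide: it carries the nitrogen and its oxygen. Between these two carbonyl carbons stand two methylene groups, with C3 next to the ketone and C9 next to the amide.

Now compare the two sides. C3-C6 breaks and C9-C1 breaks, C1-C6 forms, and C9-C3 rises to a double bond. That is two bonds broken and one new bond between the carbonyl carbons. The two methylene groups leave as `C=C`, and what stays behind is `CC(=O)C(N)=O`, with its two carbonyl groups joined directly. The methyl group, the nitrogen and both oxygens stay where they were drawn, and no hydrogen changes place.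

At the saddle point the reacting atoms form a ring of four atoms: C1, C6, C3 and C9. The saddle point and the minima on both sides were optimised at B3LYP-D3(BJ)/def2-SVP. Every other level here is a single point on those geometries.

From a synthetic chemist's chair, three plain questions come up. How high is the pass for this swap of bonds? What is the energy gap between the two ends of the path? And how far do those figures differ from level to level?

For all that follows, barriers are counted from the minimum at the reactant end of the path; unless something else is named they are given in electronic energy, in the gas phase, at B3LYP-D3(BJ)/def2-SVP. The calculation gives a barrier in electronic energy above the minimum at the reactant end of the path at B3LYP-D3(BJ)/def2-SVP in the gas phase that comes to 88.1 kcal/mol. For the gap between the ends it has a reaction energy in electronic energy between the minima at the two ends of the path at B3LYP-D3(BJ)/def2-SVP in the gas phase that comes to 28.0 kcal/mol.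

The next level keeps the basis set and leaves out the dispersion term. Here the figure for the pass is a barrier in electronic energy above the minimum at the reactant end of the path at B3LYP/def2-SVP//B3LYP-D3(BJ)/def2-SVP in the gas phase that comes to 89.7 kcal/mol. At B3LYP-D3(BJ)/def2-SVP, in electronic energy, the D3(BJ) dispersion term lowers the barrier, counted from the minimum at the reactant end of the path, by 1.6 kcal/mol. The ends of the path are separated by a reaction energy in electronic energy between the minima at the two ends of the path at B3LYP/def2-SVP//B3LYP-D3(BJ)/def2-SVP in the gas phase that comes to 27.1 kcal/mol.

Two further levels change both the functional and the basis set. With M06-2X/def2-TZVP on the same geometries, the calculation arrives at a barrier in electronic energy above the minimum at the reactant end of the path at M06-2X/def2-TZVP//B3LYP-D3(BJ)/def2-SVP in the gas phase that comes to 88.6 kcal/mol. Going from B3LYP-D3(BJ)/def2-SVP to M06-2X/def2-TZVP//B3LYP-D3(BJ)/def2-SVP, in electronic energy in the gas phase, moves the barrier, counted from the minimum at the reactant end of the path, by 0.5 kcal/mol, which counts as about the same. The ends of the path now stand apart by a reaction energy in electronic energy between the minima at the two ends of the path at M06-2X/def2-TZVP//B3LYP-D3(BJ)/def2-SVP in the gas phase that comes to 28.5 kcal/mol.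

For the last of the levels, the figure for the pass is a barrier in electronic energy above the minimum at the reactant end of the path at ωB97M-V/def2-TZVP//B3LYP-D3(BJ)/def2-SVP in the gas phase that comes to 90.3 kcal/mol. Going from B3LYP-D3(BJ)/def2-SVP to ωB97M-V/def2-TZVP//B3LYP-D3(BJ)/def2-SVP, in electronic energy in the gas phase, raises the barrier, counted from the minimum at the reactant end of the path, by 2.1 kcal/mol. For the two ends, this last single point has a reaction energy in electronic energy between the minima at the two ends of the path at ωB97M-V/def2-TZVP//B3LYP-D3(BJ)/def2-SVP in the gas phase that comes to 28.5 kcal/mol.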